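A: Here is the step as drawn: `Cc1cc(C(F)F)c[n:8][c:4]1[N:3]=[N+:5]=[N-:9]>>Cc1cc(C(F)F)c[n:8]2[c:4]1[n:3][n:5][n:9]2`. The azide chain N3, N5, N9 stands on C4, and C4 is bonded to the ring nitrogen N8. The other ring neighbour of C4 carries a methyl group. A difluoromethyl group sits on the same six-membered ring, separated from N8 by one ring carbon.

B: Which bond has to form, and what does it close?

A: N8-N9 forms. The new bond closes a five-membered ring of N8, C4, N3, N5 and N9, fused to the six-membered ring. As drawn, from left to right, this step is an azide-tetrazole ring closure.

B: Where do the geometries come from?

A: The saddle point and the minima on both sides were optimised at B3LYP-D3(BJ)/def2-SVP. Every other level here is a single point on those geometries.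

B: Then two questions are open. How high is the barrier at each level, and which sign does the reaction energy carry at each?

A: Start with the level of the geometries. Unless something else is named, barriers are counted from the reactant at its lowest located minimum and given in electronic energy, in the gas phase, at B3LYP-D3(BJ)/def2-SVP. For the ring closure the calculation gives a barrier of 20.2 kcal/mol at B3LYP-D3(BJ)/def2-SVP in the gas phase, in electronic energy, above the reactant at its lowest located minimum. The product side comes with a reaction energy of 0.9 kcal/mol at B3LYP-D3(BJ)/def2-SVP in the gas phase, in electronic energy, between the reactant and the product, each at its lowest located minimum.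

B: Now take another basis set, B3LYP-D3(BJ)/6-31G(d). What comes out for the step?

A: This single point yields a barrier of 17.8 kcal/mol at B3LYP-D3(BJ)/6-31G(d)//B3LYP-D3(BJ)/def2-SVP in the gas phase, in electronic energy, above the reactant at its lowest located minimum. For the product it has a reaction energy of -2.5 kcal/mol at B3LYP-D3(BJ)/6-31G(d)//B3LYP-D3(BJ)/def2-SVP in the gas phase, in electronic energy, between the reactant and the product, each at its lowest located minimum. In electronic energy in the gas phase, the change from B3LYP-D3(BJ)/def2-SVP to B3LYP-D3(BJ)/6-31G(d)//B3LYP-D3(BJ)/def2-SVP lowers the barrier, counted from the reactant at its lowest located minimum, by 2.4 kcal/mol.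

B: Next, the same basis set at B3LYP/6-31G(d)?

A: There the ring closure has a barrier of 18.4 kcal/mol at B3LYP/6-31G(d)//B3LYP-D3(BJ)/def2-SVP in the gas phase, in electronic energy, above the reactant at its lowest located minimum. The product stands at a reaction energy of -1.9 kcal/mol at B3LYP/6-31G(d)//B3LYP-D3(BJ)/def2-SVP in the gas phase, in electronic energy, between the reactant and the product, each at its lowest located minimum. In electronic energy in the gas phase, the change from B3LYP-D3(BJ)/def2-SVP to B3LYP/6-31G(d)//B3LYP-D3(BJ)/def2-SVP lowers the barrier, counted from the reactant at its lowest located minimum, by 1.8 kcal/mol.

B: And the remaining level, M06-2X/6-311+G(d,p), on the same structures?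

A: That single point puts the saddle point at a barrier of 21.9 kcal/mol at M06-2X/6-311+G(d,p)//B3LYP-D3(BJ)/def2-SVP in the gas phase, in electronic energy, above the reactant at its lowest located minimum. For the product it gives a reaction energy of -2.8 kcal/mol at M06-2X/6-311+G(d,p)//B3LYP-D3(BJ)/def2-SVP in the gas phase, in electronic energy, between the reactant and the product, each at its lowest located minimum. In electronic energy in the gas phase, the change from B3LYP-D3(BJ)/def2-SVP to M06-2X/6-311+G(d,p)//B3LYP-D3(BJ)/def2-SVP raises the barrier, counted from the reactant at its lowest located minimum, by 1.7 kcal/mol.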